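Student: How far, and which way, does the barrier of this step move between two kinds of calculation, and what should I allow for on a next step of its class?

Tutor: Begin with the groups at the reacting atoms, as drawn in `C[S:1][O:5][C:4]1([C:2]#[C:3]C(F)F)CCCC1>>C[S@:1](=[O:5])[C:3](C(F)F)=[C:2]=[C:4]1CCCC1`. As drawn, from left to right, this step is a [2,3]-sigmatropic rearrangement of a propargylic sulfenate to an allenyl sulfoxide. In the reactant, S1 carries a methyl group and a single bond to O5. O5 stands on C4, a carbon of a cyclopentane ring, and C4 also bears C2. C2 is joined by a triple bond to C3, which carries a difluoromethyl group. Two drawn bonds are made or lost: C3-S1 forms and C4-O5 breaks. O5-S1 rises to a double bond, C2-C4 rises to a double bond, and the triple bond C3-C2 drops to a double bond. At the saddle point the reacting atoms form a ring of five atoms. In the product `C[S@:1](=[O:5])[C:3](=[C:2]=[C:4]1CCCC1)C(F)F`, an allene runs from C3 through C2 to C4: C3 now bears S1 beside the difluoromethyl group, C4 bears no oxygen, and S1 is the sulfoxide sulfur.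

Geometries from B3LYP-D3(BJ)/def2-SVP; on them electronic energies in the gas phase, barriers from the reactant at its lowest located minimum. This step's barrier reads 16.6 kcal/mol at B3LYP-D3(BJ)/def2-SVP and 16.4 kcal/mol at ωB97M-V/def2-TZVP, a move by -0.2 kcal/mol. In its class 138 steps are computed alike, median move +1.5 kcal/mol; eight of ten are found in the span from -0.5 kcal/mol to +4.0 kcal/mol: this step lies inside that span. The steps scatter around the class's median move, +1.5 kcal/mol, by more than its size, so mind the allowance first; the ωB97M-V/def2-TZVP barrier of a next step computed alike is estimated from its B3LYP-D3(BJ)/def2-SVP barrier by adding the class's median, and 2.5 kcal/mol is the allowance: eight of ten or more of the steps counted came within the allowance. This step's own barriers, 16.6 kcal/mol at B3LYP-D3(BJ)/def2-SVP and 16.4 kcal/mol at ωB97M-V/def2-TZVP, differ by 0.2 kcal/mol; the sum with the median is 18.1 kcal/mol, 1.7 kcal/mol the distance left: within the allowance; on this step the median added makes the miss larger, not smaller. This step is not among the 138 steps counted.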